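In `[CH2:8]=[N+:9](C)[N-:2]C(=O)OC`, N2 carries a methoxycarbonyl group and the formal negative charge, while N9 carries a methyl group and the formal positive charge. C8 is a methylene end, doubly bonded to N9. In `[CH:1]#[C:7]CC(F)(F)F`, C1 is the terminal carbon of the alkyne and bears a hydrogen, while C7 carries a methylene group that in turn bears the trifluoromethyl group.

The step as drawn is `COC(=O)[N-:2][N+:9](C)=[CH2:8].FC(F)(F)C[C:7]#[CH:1]>>COC(=O)[N:2]1[N:9](C)[CH2:8][CH:1]=[C:7]1CC(F)(F)F`.

The step drawn here, read from left to right, is a 1,3-dipolar cycloaddition of an azomethine imine to an alkyne.

Two bonds form, C8-C1 and N2-C7. The drawing pairs the methylene end C8 with the terminal carbon C1, and it pairs N2, the nitrogen with the methoxycarbonyl group, with C7, the carbon with the fluorinated side chain. A ring therefore closes through N2, N9, C8, C1 and C7. The product `COC(=O)[N:2]1[C:7](CC(F)(F)F)=[CH:1][CH2:8][N:9]1C` holds a five-membered ring, and neither formal charge remains in it. C8-N9 drops to a single bond, and C1-C7, a triple bond in the alkyne, is drawn as the double bond of the ring. N9 forms no new bond and keeps its methyl group. The methoxycarbonyl group on N2 and the fluorinated chain on C7 end up on neighbouring ring atoms.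

The drawing is silent on energies and on the positions of the atoms along the path, and those are what the calculation supplies. The setting, unless another is named: electronic energy, B3LYP-D3(BJ)/def2-SVP, the gas phase, with a barrier measured from the complex of the two partners. The bond orders are of Wiberg's kind, in the IAO basis and the charges are IAO charges.

The atoms to watch are C8 and C1 on one side of the ring to be, and N2 and C7 on the other. For these two pairs, once 2% of the stretch of the path in which the bonds change lies behind, the electronic energy at B3LYP-D3(BJ)/def2-SVP in the gas phase has come to 3.8 kcal/mol above the complex of the two partners; C8-C1 measures 2.70 Å (bond order 0.07), N2-C7 measures 2.63 Å (0.06).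

Where does the transition state lie? The transition state is reached at 32% of the stretch of the path in which the bonds change. With the same pairs of atoms in view, once 32% of the stretch of the path in which the bonds change lies behind, the electronic energy at B3LYP-D3(BJ)/def2-SVP in the gas phase has come to 8.3 kcal/mol above the complex of the two partners; C8-C1 measures 2.26 Å (bond order 0.29), N2-C7 measures 2.35 Å (0.21).

How high is the barrier? The climb comes out as an 8.3 kcal/mol barrier above the complex of the two partners, in electronic energy at B3LYP-D3(BJ)/def2-SVP in the gas phase, beside an 11.0 kcal/mol barrier above the complex of the two partners, in electronic energy at ωB97M-V/def2-TZVP//B3LYP-D3(BJ)/def2-SVP in the gas phase.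

How far have the two forming bonds come at the transition state? Early or late is judged here by the bond orders: on average the two forming bonds have come 24% of their way at the transition state (early under 40%, late over 60%), which makes it early; the place on the way, in per cent of the stretch, is a second measure. Along the path the bonds change in one stage.

From the point at 32% of the stretch of the path in which the bonds change, the energy has 70.8 kcal/mol yet to fall to the minimum at the product end of the path. For the step as a whole, the calculation gives a reaction energy of -62.5 kcal/mol between the minima at the two ends of the path, in electronic energy at B3LYP-D3(BJ)/def2-SVP in the gas phase.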